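`Cc1[c:9]c(N(C[CH:2]=[CH2:6])C(NCc2nnc(c(C)c2)-c2c(C(F)(F)F)nn(c2)C)=O)c(c(n1)OCC)C`

What does it cost C9 to bond to C2?

The step as drawn: `Cc1[c:9]c(N(C[CH:2]=[CH2:6])C(NCc2nnc(c(C)c2)-c2c(C(F)(F)F)nn(c2)C)=O)c(c(n1)OCC)C>>n1c([c:9]2c(c(c1OCC)C)N(C[C@H:2]2[CH2:6])C(=O)NCc1nnc(-c2cn(nc2C(F)(F)F)C)c(c1)C)C`.

The step is a closure of a five-membered ring by an aryl radical at an allyl group.

Reading the reactant first. C9 is the radical carbon of the pyridine ring and carries no hydrogen. One ring neighbour of C9 bears a methyl group; the other bears the nitrogen. That nitrogen holds the allyl group and the carbonyl of a urea. The allyl methylene links the nitrogen to C2, and C2 is double-bonded to the terminal carbon C6.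

What has to change? One bond forms, C2-C9, and C6-C2 becomes single. In the product C2 is a ring carbon and a stereocentre as drawn, and C6 is a methylene radical carbon hanging off the new ring. So two things to pin down at the transition state: how far apart are C2 and C9 there, and has C6-C2 stretched?

The calculation returns C2-C9 of length 2.29 Å at the saddle point, beside a C6-C2 distance of 1.35 Å at the transition state. For comparison, the double bond of the reactant has a C6-C2 separation of 1.32 Å at the start of the path. The closed ring carries C2-C9 measuring 1.52 Å at the path's product end, alongside C6-C2 measuring 1.48 Å at the product end.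

Now the cost. For my notes, gas-phase free energy (298 K and 1 atm, low modes treated after Grimme) is meant, measured from the minimum at the start of the path. The source of the energies and structures is OrbMol v2 (a neural network potential).

This closure has a barrier that comes to 3.2 kcal/mol. The path started from a single starting conformer.

And where does the step land? It comes with a -32.6 kcal/mol reaction energy from start to end of the path. The potential approximates ωB97M-V/def2-TZVPD.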